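Which bond moves first when these two molecules meet? The step as drawn runs `COc1ccc(N=[C:9]=[N:7]C)cc1.[O:6]=[CH:2][OH:8]>>COc1ccc(/N=[C:9](/[NH:7]C)[O:6][CH:2]=[O:8])cc1`. As drawn, from left to right, this step is an addition of a carboxylic acid to a carbodiimide over a ring of six, giving the O-acylisourea. Partner A is `C[N:7]=[C:9]=Nc1ccc(OC)cc1`, which bears N7 and C9, and partner B is `[O:6]=[CH:2][OH:8]`, which bears C2, H8, O6 and O8.

Start with what the drawing shows. In partner A, C9 stands between two nitrogens and is double-bonded to each. N7 carries a methyl group, and the other nitrogen carries a ring with a methoxy group. In partner B, C2 carries O6 as its carbonyl oxygen and O8 as the oxygen that holds H8. Two bonds must form, N7-H8 and C9-O6, and one must break, O8-H8. In the product, N7-C9 drops to a single bond, O6-C2 drops to a single bond, and C2-O8 rises to a double bond.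

That inventory leaves the real questions open. Does H8 cross from O8 to N7 while O6 is still distant from C9, or do these changes run as one movement? What has to be known is the geometry of the saddle point. The optimised structure has 1.15 Å for N7-H8 and 2.15 Å for C9-O6 and 1.38 Å for O8-H8 at the transition state. Those lengths need reference points. Partner B begins with O8-H8 at 1.00 Å at the reactant end of the path. The two new bonds finish with N7-H8 at 1.02 Å at the product end of the path and C9-O6 at 1.41 Å.

A length alone leaves open how far a bond has come, and a second measure is needed. The charges are IAO charges and the bond orders are of Wiberg's kind, in the IAO basis, at B3LYP-D3(BJ)/def2-SVP. N7-H8 stands at 62% of its change in bond order at the transition state, and O8-H8 stands at 63% of its change in bond order. What of the bond to C9? C9-O6 stands at 22% of its change in bond order. Along the path N7-H8 changes before C9-O6, and along the path O8-H8 and N7-H8 change together. Is there a pause anywhere in this? Along the path the bonds change in one stage. And where does the saddle point lie between the two ends? The three forming and breaking bonds have made 49% of their change in bond order on average at the transition state, and the transition state is central.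

Which partner gives electrons on the way there? Partner A has given up 0.25 e of charge at the transition state, and partner B has taken up 0.25 e of charge at the transition state. The frontier orbitals can be asked the same thing: the gap from the HOMO of partner B to the LUMO of partner A at B3LYP-D3(BJ)/def2-SVP, 7.5 eV, is larger than the gap from the HOMO of partner A to the LUMO of partner B at B3LYP-D3(BJ)/def2-SVP, 5.5 eV.

One thing remains to be checked, and that is the price of all this. Energies are given in electronic energy at ωB97M-V/def2-TZVP//B3LYP-D3(BJ)/def2-SVP in the gas phase and a barrier is counted from the separated molecules, unless something else is named. The calculation gives a barrier that comes to 7.3 kcal/mol above the separated molecules, in electronic energy at ωB97M-V/def2-TZVP//B3LYP-D3(BJ)/def2-SVP in the gas phase. And where does the step end? Next comes a reaction energy of -17.2 kcal/mol between the separate, relaxed molecules of the two sides, in electronic energy at ωB97M-V/def2-TZVP//B3LYP-D3(BJ)/def2-SVP in the gas phase.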